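The forecaster could see the structures and the bonds that change, but it could see no number of the calculation. The reaction as drawn is `COC(=O)[CH:9]=[N+:8]=[N-:5].C[C:4]#[C:6]C1OCCO1>>COC(=O)[C@@H:9]1[N:8]=[N:5][C:6](C2OCCO2)=[C:4]1C`. The step drawn here, read from left to right, is a 1,3-dipolar cycloaddition of a diazo compound to an alkyne. Partner A is `COC(=O)[CH:9]=[N+:8]=[N-:5]`, which bears N5, N8 and C9, and partner B is `C[C:4]#[C:6]C1OCCO1`, which bears C4 and C6.

What do the drawings themselves settle? Two bonds form, C9-C4 and N5-C6, so a ring of five atoms closes. C9-N8 drops to a single bond. The triple bond between C4 and C6 is drawn double in the product, and N8 and N5 are drawn with a double bond between them. In the product C9 carries the ester group and one hydrogen, C4 carries the methyl group, and C6 carries the acetal group.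

How high should the barrier be? The forecaster reasoned that the ester group would pull density out of C9. It expected this to make partner A a poor nucleophile and a moderate electrophile. The forecaster thought that an alkyne would be a poorer partner than an alkene. It reasoned that the methyl group and the acetal group would each add to the cost of the approach. The forecaster concluded with one figure for the barrier above the complex of the two partners.

What should the two new contacts look like at the transition state? The forecaster reasoned that N5 would be the electrophilic end of the dipole. It expected the methyl group on C4 to push density onto C6, and it expected N5 to seek out that carbon. The forecaster judged that the contact between the two carbons would be the shorter one. It expected N5-C6 to be the longer contact, next to the acetal group.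

Where on the path should the transition state stand? The forecaster judged that the forming bonds would still be long at that point. It concluded that the transition state would be central.

Now the calculation, and the height of the climb. One convention comes ahead of any energy: unless the sentence names something else, read every energy as electronic energy at ωB97X-D/def2-TZVP on geometries from B3LYP-D3(BJ)/def2-SVP in the gas phase and every barrier as measured from the complex of the two partners. The climb in the calculation comes to a barrier of 29.0 kcal/mol at ωB97X-D/def2-TZVP//B3LYP-D3(BJ)/def2-SVP in the gas phase, in electronic energy, above the complex of the two partners. The blind forecast of 22.5 kcal/mol for the barrier in electronic energy above the complex of the two partners at ωB97X-D/def2-TZVP//B3LYP-D3(BJ)/def2-SVP in the gas phase came out 6.5 kcal/mol too low. For the step as a whole, the computed path ends with a -40.0 kcal/mol reaction energy at ωB97X-D/def2-TZVP//B3LYP-D3(BJ)/def2-SVP in the gas phase, in electronic energy, between the minima at the two ends of the path.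

Which contacts stand at the saddle point? The optimised structure has a C9-C4 distance of 2.28 Å at the transition state. The forecast of 2.24 Å for C9-C4 came out 0.04 Å too short, which counts as a hit. On the nitrogen side of the ring, the same structure has an N5-C6 distance of 2.20 Å. The forecast of 2.38 Å for N5-C6 came out 0.18 Å too long. The forecast that C9-C4 would be the shorter contact does not hold. For scale, the drawn product comes with a C9-C4 distance of 1.50 Å at the product end of the path and an N5-C6 distance of 1.43 Å.

What remains is the question of position on the path, and it needs one more convention: the bond orders are of Wiberg's kind, in the IAO basis and the charges are IAO charges, at B3LYP-D3(BJ)/def2-SVP. Along the path the bonds change in one stage. The two forming bonds appear at the saddle point as C9-C4 with a bond order of 0.29 at the transition state and N5-C6 with a bond order of 0.30. The bonds that the partners bring with them stand there as C9-N8 with a bond order of 1.25, C4-C6 with a bond order of 2.45 and N8-N5 with a bond order of 2.30. Measured against the whole path, C9-C4 has made 29% of its change in bond order. For the other new bond, N5-C6 has made 27% of its change in bond order. On average the two forming bonds stand at 28% of their change in bond order. The blind forecast that the transition state would be central does not hold: this is an early transition state.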